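`CO[C:6]1=[CH:4][CH:9]=[CH:2]C1.FC(F)[CH:7]=[O:5]`

What happens to the barrier of this reaction when the group on C7 is changed from difluoromethyl to oxazol-2-yl? Let us go slowly and begin with the drawing. The difluoromethyl member is drawn as `CO[C:6]1=[CH:4][CH:9]=[CH:2]C1.FC(F)[CH:7]=[O:5]>>CO[C@@:6]12C[C@@H:2]([CH:9]=[CH:4]1)[O:5][C@H:7]2C(F)F`. A methoxy group sits on C6, one end of the diene `CO[C:6]1=[CH:4][CH:9]=[CH:2]C1`, and C2 is the other end. The aldehyde `[O:5]=[CH:7]C(F)F` carries its difluoromethyl group on C7, the carbonyl carbon, and O5 is the carbonyl oxygen. The oxazol-2-yl member has the same diene and the aldehyde `[O:5]=[CH:7]c1ncco1`, whose ring is joined to C7 through the ring carbon between oxygen and nitrogen. Two bonds form: C6-C7 and C2-O5. C7-O5, C6-C4 and C9-C2 each drop to a single bond, and C4-C9 rises to a double bond. The change therefore sits directly on an atom that gains a bond.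

What might one predict from these structures alone? The forecaster reasoned that the barrier would depend chiefly on how electrophilic C7 is. The forecaster thought that the difluoromethyl group would pull electron density from the carbonyl and would have no conjugation to lose. The forecaster expected the oxazol-2-yl ring to stabilize the aldehyde by conjugation, and it reasoned that this conjugation would be partly sacrificed at C7. The forecaster concluded that the difluoromethyl member would have the lower barrier, and it guessed a definite size for the gap.

The level is ωB97M-V/def2-TZVP//B3LYP-D3(BJ)/def2-SVP in the gas phase, the energies are given in electronic energy and a barrier is counted from the separated molecules, unless something else is named. On the order of the two barriers, the blind forecast that the difluoromethyl member would have the lower barrier holds: the barrier in electronic energy above the separated molecules at ωB97M-V/def2-TZVP//B3LYP-D3(BJ)/def2-SVP in the gas phase for the oxazol-2-yl member, 18.5 kcal/mol, is higher than that for the difluoromethyl member, 15.6 kcal/mol. In the calculation, the barrier in electronic energy above the separated molecules at ωB97M-V/def2-TZVP//B3LYP-D3(BJ)/def2-SVP in the gas phase of the oxazol-2-yl member lies 2.9 kcal/mol above that of the difluoromethyl member. The blind forecast of 3.0 kcal/mol for the gap by which the difluoromethyl member would lie below the other, both barriers taken in electronic energy above the separated molecules at ωB97M-V/def2-TZVP//B3LYP-D3(BJ)/def2-SVP in the gas phase, came out 0.1 kcal/mol too large, which counts as a hit. Taken at the level that supplied the geometries, the barrier in electronic energy above the separated molecules at B3LYP-D3(BJ)/def2-SVP in the gas phase for the oxazol-2-yl member, 15.0 kcal/mol, is higher than that for the difluoromethyl member, 10.9 kcal/mol.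

Now look at each transition state, where the reacting atoms form a ring of six atoms, endo in both members. By bond order is meant the Wiberg bond order in the IAO basis, by charge the IAO charge, at B3LYP-D3(BJ)/def2-SVP. The transition state is central in both members. The changed group stands on C7. For C6-C7, the forming bond at that atom, the two members are about the same in the share of its change in bond order that C6-C7 has made and the charge on C6, all at the transition state. Then comes the other forming bond, C2-O5, and here the share of its change in bond order that C2-O5 has made at the transition state of the difluoromethyl member, 40%, is smaller than that at the transition state of the oxazol-2-yl member, 54%. Around the carbonyl, the charge on C7 at the transition state of the difluoromethyl member, 0.09 e, is more positive than that at the transition state of the oxazol-2-yl member, 0.06 e, and the charge on O5 at the transition state of the difluoromethyl member, -0.45 e, is more negative than that at the transition state of the oxazol-2-yl member, -0.42 e. The step ends at the products, where the reaction energy in electronic energy between the separate, relaxed molecules of the two sides at ωB97M-V/def2-TZVP//B3LYP-D3(BJ)/def2-SVP in the gas phase for the oxazol-2-yl member, -8.0 kcal/mol, is higher than that for the difluoromethyl member, -13.7 kcal/mol.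

Does the progress of C2-O5 at the transition state go along with the barrier in this pair?

In this pair the lower barrier in electronic energy above the separated molecules at ωB97M-V/def2-TZVP//B3LYP-D3(BJ)/def2-SVP in the gas phase goes with the smaller share of its change in bond order that C2-O5 has made at the transition state.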